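Start at the reactant end, with the two molecules as drawn: `Clc1ccc([C:3]#[N+:9][S-:8])cc1` and `CO[CH:4]=[CH2:1]`. The chlorine-bearing molecule has a benzene ring with the chlorine at the para position. Opposite the chlorine the ring carries C3, C3 is joined to N9, and N9 is joined to S8, a chain of three atoms. The drawing puts a positive formal charge on N9 and a negative one on S8, and it shows C3-N9 as a triple bond. In the other molecule, C4 and C1 share a double bond. C4 carries a methoxy group through its oxygen, and C1 is a plain methylene end.

Written as a whole, the change is `Clc1ccc([C:3]#[N+:9][S-:8])cc1.CO[CH:4]=[CH2:1]>>CO[C@H:4]1[C:3](c2ccc(Cl)cc2)=[N:9][S:8][CH2:1]1`. The step drawn here, read from left to right, is a 1,3-dipolar cycloaddition of a nitrile sulfide to an alkene.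

Two bonds form, C3-C4 and S8-C1. C4-C1 drops to a single bond. C3-N9 is drawn triple on the left of the arrow and double on the right, and the formal charges on N9 and S8 are gone from the right side. On the left, S8 has N9 as its one neighbour; on the right, S8 sits between N9 and C1. The product holds a five-membered ring with one sulfur and one nitrogen side by side in it. The chlorinated benzene ring stays on C3 and the methoxy group stays on C4, on neighbouring ring carbons.

Three things are open for anyone planning this step: where the top of the path lies, how high it is, and how the new bonds progress along it. For the numbers, unless something else is named, an energy here is an electronic energy at B3LYP-D3(BJ)/def2-SVP in the gas phase, and a barrier is counted from the complex of the two partners. By bond order is meant the Wiberg bond order in the IAO basis, by charge the IAO charge.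

The two contacts to watch are C3-C4 and S8-C1. 26% into the stretch of the path in which the bonds change, the electronic energy at B3LYP-D3(BJ)/def2-SVP in the gas phase stands at 15.0 kcal/mol above the complex of the two partners; C3-C4 is 2.35 Å long (bond order 0.18), S8-C1 is 2.76 Å long (0.17).

Where does the transition state lie? The transition state lies at 38% of the stretch of the path in which the bonds change. Judged by how far the bond changes have come, the transition state is early.

How high is it? The calculation gives a 16.5 kcal/mol barrier in electronic energy above the complex of the two partners at B3LYP-D3(BJ)/def2-SVP in the gas phase. Beside it stands a 19.3 kcal/mol barrier in electronic energy above the complex of the two partners at ωB97M-V/def2-TZVP//B3LYP-D3(BJ)/def2-SVP in the gas phase.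

Do C3-C4 and S8-C1 change together or one after the other? C3-C4 reaches half of its change at 49% of the stretch of the path in which the bonds change, and S8-C1 reaches half of its change at 52% of that stretch.

How does the path run as a whole? The path runs in one stage.

Back to C3-C4 and S8-C1 on the far side of the transition state. 97% into the stretch of the path in which the bonds change, the electronic energy at B3LYP-D3(BJ)/def2-SVP in the gas phase stands at 18.1 kcal/mol below the complex of the two partners; C3-C4 is 1.60 Å long (bond order 0.92), S8-C1 is 2.11 Å long (0.89). The point at 97% of that stretch is not the path's end: its energy stands 13.5 kcal/mol above the minimum at the product end of the path. The step comes out with a reaction energy of -31.6 kcal/mol in electronic energy between the minima at the two ends of the path at B3LYP-D3(BJ)/def2-SVP in the gas phase. B3LYP-D3(BJ)/def2-SVP puts this step's reaction energy too high: on the same geometries ωB97M-V/def2-TZVP gives -41.8 kcal/mol.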